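Question: in which orientation does the nitrile sulfide `[S-][N+]#Cc1ccccc1` add to methyl vinyl ether, `C=COC`, and what barrier does each orientation have?

Answer. Begin with the structures as drawn. In `c1ccc([C:9]#[N+:3][S-:5])cc1` the phenyl ring sits on C9. C9 is joined to N3, which carries the formal positive charge, and N3 is joined to S5, which carries the formal negative charge. In `CO[CH:2]=[CH2:7]` the methoxy group sits on C2, and C7 is the methylene end of the double bond. The two ends of the dipole are C9 and S5, and the two ends of the alkene are C2 and C7, which allows two pairings.

On the path named substituted carbon at sulfur, C9-C7 forms and S5-C2 forms: `c1ccc([C:9]#[N+:3][S-:5])cc1.CO[CH:2]=[CH2:7]>>CO[C@@H:2]1[S:5][N:3]=[C:9](c2ccccc2)[CH2:7]1`. On the path named substituted carbon at carbon, C9-C2 forms and S5-C7 forms: `c1ccc([C:9]#[N+:3][S-:5])cc1.CO[CH:2]=[CH2:7]>>CO[C@H:2]1[C:9](c2ccccc2)=[N:3][S:5][CH2:7]1`. Each product as drawn holds a five-membered ring: `CO[C@H]1CC(c2ccccc2)=NS1` and `CO[C@@H]1CSN=C1c1ccccc1`. The methoxy carbon stands next to sulfur in the first of these and next to the phenyl-bearing carbon in the second.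

The forecaster reasoned that the methoxy group would polarise the double bond and make C7 the nucleophilic end. It thought that the empty orbital of the dipole would be concentrated on C9, while the filled lone pair would stay on S5. The forecaster expected that C7 would pair with C9 and C2 with S5. It argued that the oxygen lone pair should stabilise positive character developing at C2. That pairing should also keep the methoxy group and the phenyl group apart. In the other orientation C7 would have to approach sulfur, and the phenyl group on C9 would have to sit next to C2. The forecaster expected that the substituted carbon at sulfur path would have the lower barrier, and it guessed a figure for the gap.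

The level is ωB97M-V/def2-TZVP//B3LYP-D3(BJ)/def2-SVP in the gas phase and the energies are given in electronic energy, unless something else is named; a barrier is counted from the separated molecules. The blind forecast that the substituted carbon at sulfur path would have the lower barrier holds: the barrier in electronic energy above the separated molecules at ωB97M-V/def2-TZVP//B3LYP-D3(BJ)/def2-SVP in the gas phase on the substituted carbon at carbon path, 13.4 kcal/mol, is higher than that on the substituted carbon at sulfur path, 9.4 kcal/mol. Now the size of the gap. The blind forecast of 3.5 kcal/mol for the gap by which the substituted carbon at sulfur path would lie below the other, both barriers taken in electronic energy above the separated molecules at ωB97M-V/def2-TZVP//B3LYP-D3(BJ)/def2-SVP in the gas phase, came out 0.5 kcal/mol too small, which counts as a hit.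

Next come the saddle points themselves, taken in turn. By bond order is meant the Wiberg bond order in the IAO basis, at B3LYP-D3(BJ)/def2-SVP. One saddle point has C9-C7 at 2.23 Å and S5-C2 at 3.00 Å at the transition state of the substituted carbon at sulfur path. In bond order, C9-C7 has made 29% of its change in bond order, and S5-C2 has made 18% of its change in bond order. The other saddle point has C9-C2 at 2.19 Å and S5-C7 at 2.65 Å at the transition state of the substituted carbon at carbon path. Its bond orders tell the same kind of story in their own figures: C9-C2 has made 34% of its change in bond order, and S5-C7 has made 31% of its change in bond order. As for the position on the reaction coordinate, the transition state is early in both paths.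

The answer to the question of orientation is this: the substituted carbon at sulfur path is favoured over the substituted carbon at carbon path, of the paths computed. Expressed as a gap, the barrier in electronic energy above the separated molecules at ωB97M-V/def2-TZVP//B3LYP-D3(BJ)/def2-SVP in the gas phase of the substituted carbon at carbon path lies 4.0 kcal/mol above that of the substituted carbon at sulfur path.

The two products remain to be compared: the reaction energy in electronic energy between the separate, relaxed molecules of the two sides at ωB97M-V/def2-TZVP//B3LYP-D3(BJ)/def2-SVP in the gas phase on the substituted carbon at sulfur path, -50.2 kcal/mol, is lower than that on the substituted carbon at carbon path, -47.2 kcal/mol. Last comes the level used for the geometries, where the barrier in electronic energy above the separated molecules at B3LYP-D3(BJ)/def2-SVP in the gas phase on the substituted carbon at sulfur path, 4.0 kcal/mol, is lower than that on the substituted carbon at carbon path, 8.3 kcal/mol.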